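Notes to self on one step. What could the forecaster see? Only the structures, the bonds that change, the level, the medium and the question asked; no number from the calculation reached it. The step as drawn: `CC(C)C/[N:4]=[C:7](\C)[N:5](C)[C:8](C)=O>>CC(C)C[N:4]([C:8](C)=O)/[C:7](C)=[N:5]/C`. The step drawn here, read from left to right, is a 1,3-shift of an acyl group between the two nitrogens of an amidine.

Read the left side first. C8 is the carbonyl carbon of an acetyl group and it sits on N5, which also carries a methyl group. C7 carries a methyl group of its own and is joined to N5 by a single bond and to N4 by a double bond. N4 carries the isobutyl group. On the right side C8 sits on N4 and the double bond from C7 goes to N5. So C8-N4 forms and C8-N5 breaks in the same step. N5-C7 rises to a double bond, and C7-N4 drops to a single bond.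

The forecaster pictured N4 attacking C8 with C8-N5 lengthening in the same motion. It reasoned that C8 would pass through a distorted, near-tetrahedral arrangement with both nitrogens only partly bonded to it. The amidine unit should help by making N4 a reasonably good nucleophile. The forecaster judged that a ring of N4, C7, N5 and C8 with two partial carbon-nitrogen bonds would still put a price on the crossing. It expected that price to stay below a simple uncatalysed amide cleavage because the nucleophile would stay close by. It also expected the price to stay above ordinary conformational processes. The forecaster expected a central transition state because the two halves looked so alike. It expected C8-N4 to be somewhat longer than C8-N5 at that point. Both lengths should lie in the range of partly made bonds to a carbonyl carbon.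

Now the calculation, bond by bond. The bond to be broken starts from C8-N5 measuring 1.41 Å at the reactant end of the path. The optimised structure has C8-N5 measuring 1.71 Å at the transition state. The forecast of 1.90 Å for C8-N5 came out 0.19 Å too long. The new bond ends up as C8-N4 measuring 1.40 Å at the product end of the path. Back at the transition state stands C8-N4 measuring 1.71 Å at the transition state. The forecast of 1.96 Å for C8-N4 came out 0.25 Å too long. C8-N4 at the transition state, 1.71 Å, and C8-N5, 1.71 Å, are about the same.

Next, the bond orders: charges are IAO charges and bond orders are Wiberg bond orders in the IAO basis, at B3LYP-D3(BJ)/def2-SVP. The two bonds at the acetyl carbon show a C8-N4 bond order of 0.60 at the transition state and a C8-N5 bond order of 0.60. The amidine frame shows an N5-C7 bond order of 1.41 and a C7-N4 bond order of 1.43. Counted along the path, C8-N4 has covered 52% of the way to its product bond order. C8-N5 has covered 47% of the way to its product bond order. On average the two forming and breaking bonds stand at 49% of their change in bond order, with a synchronicity of 0.95 at the transition state. The blind forecast that the transition state would be central holds: this is a central transition state.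

Energies come at the end of these notes. The level is ωB97M-V/def2-TZVP//B3LYP-D3(BJ)/def2-SVP in the gas phase and the energies are given in electronic energy, unless something else is named; a barrier is counted from the reactant at its lowest located minimum. For the step as a whole there is a 1.1 kcal/mol reaction energy in electronic energy between the separate, relaxed molecules of the two sides at ωB97M-V/def2-TZVP//B3LYP-D3(BJ)/def2-SVP in the gas phase. The climb itself comes out as a barrier of 31.8 kcal/mol in electronic energy above the reactant at its lowest located minimum at ωB97M-V/def2-TZVP//B3LYP-D3(BJ)/def2-SVP in the gas phase. The blind forecast of 29.0 kcal/mol for the barrier in electronic energy above the reactant at its lowest located minimum at ωB97M-V/def2-TZVP//B3LYP-D3(BJ)/def2-SVP in the gas phase came out 2.8 kcal/mol too low.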